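Three groups meet in `O=[CH:5][C:7](=O)[NH:4]CO`: a formyl group, whose carbon is C5, stands directly on the amide carbonyl carbon C7, and the amide nitrogen N4 carries the hydrogen H4 and a hydroxymethyl group. The labelled reaction is `O=[CH:5][C:7](=O)[NH:4]CO>>O=[C:7]=[N:4]CO.O=[CH2:5]`. Steps of two public data sets, computed anew, with the same pattern of forming, breaking and order-changing bonds between the same elements make up its class.

The reactant is one neutral molecule with two carbonyl groups on adjacent carbons, C5 and C7, and none of the structures as drawn carries a formal charge. C5 bears its oxygen, its own hydrogen and C7. C7 bears its oxygen, C5 and N4. N4 bears C7, H4 and the methylene carbon of the hydroxymethyl group. Four named atoms take part in the step: C5, C7, N4 and H4.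

Of the four bonds that change, one forms, two break and one changes its order. The N4-H4 bond breaks and the C5-H4 bond forms, which places H4 on the formyl carbon. The C7-C5 bond, the link between the two carbonyl groups, breaks in the same step. N4-C7 rises to a double bond. At the saddle point the reacting atoms form a ring of four atoms, in the sequence C5, C7, N4, H4. The hydroxymethyl group stays on N4 as drawn, and each carbonyl oxygen stays on its carbon.

The one reactant gives two molecules. One is `O=[C:7]=[N:4]CO`, an isocyanate, in which C7 now bears two double bonds, to N4 and to its oxygen. The other is `[CH2:5]=O`, formaldehyde, in which C5 now bears the former H4 beside its own hydrogen.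

The geometries come from B3LYP-D3(BJ)/def2-SVP; the barriers, electronic energies in the gas phase, count from the minimum at the reactant end of the path. This step's barrier is 91.5 kcal/mol at B3LYP/def2-SVP and 92.3 kcal/mol at B3LYP-D3(BJ)/def2-SVP: it moves by +0.8 kcal/mol. Among the 175 steps of its class computed alike the median move is 0.0 kcal/mol; between -0.5 kcal/mol and +0.6 kcal/mol lie eight of ten: this step lies over the upper end of that span. Between B3LYP/def2-SVP and B3LYP-D3(BJ)/def2-SVP the class's median move is small, 0.0 kcal/mol: on a next step of this class computed alike it is the allowance that counts: 0.6 kcal/mol around the barrier at B3LYP/def2-SVP with the median added, as in eight of ten or more of these steps. This step's own sum, 91.5 kcal/mol, misses its barrier at B3LYP-D3(BJ)/def2-SVP by 0.8 kcal/mol: more than the allowance; taken as it is, the barrier at B3LYP/def2-SVP misses that at B3LYP-D3(BJ)/def2-SVP by 0.8 kcal/mol; this step is one of the 175 steps counted.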